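`COC(=O)C[C:8]#[N+:6][N-:1]/[C:9](C)=[N:2]/C1CC1`

Let us put both reactions on the board and start with what they share. Each chain has a methyl group on C9 and a cyclopropyl group on N2, with C9 double-bonded to N2. From C9 the chain runs through N1, with its formal negative charge, to N6, with its formal positive charge, and N6 is triple-bonded to C8. The (methoxycarbonyl)methyl member reacts as `COC(=O)C[C:8]#[N+:6][N-:1]/[C:9](C)=[N:2]/C1CC1>>COC(=O)C[c:8]1[n:6][n:1][c:9](C)[n:2]1C1CC1`, and the 2-chlorophenyl member sets out from `C/[C:9](=[N:2]\C1CC1)[N-:1][N+:6]#[C:8]c1ccccc1Cl`.

Reading the drawings, we see that C8-N2 is the one new bond. Each product carries a five-membered ring of three nitrogens and two carbons. In the drawn products, C9-N2 drops to a single bond, N6-C8 drops to a double bond and N1-C9 rises to a double bond.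

Now to what differs. The group on C8 is (methoxycarbonyl)methyl in one member and 2-chlorophenyl in the other, and nothing else changes. That group stands directly on an atom that gains a bond, at the carbon end of C8-N2. This leaves us with some open questions. How high is the barrier in each member? Does the group on C8 touch the progress of the new bond, or the charge at its nitrogen end? What happens to the charge on C8 itself? Where does each step end?

For the energies, what follows is electronic energy at ωB97M-V/def2-TZVP on geometries from B3LYP-D3(BJ)/def2-SVP in the gas phase, with each barrier counted from the reactant at its lowest located minimum, wherever nothing else is named. We take the barrier to begin with: going from the 2-chlorophenyl member to the (methoxycarbonyl)methyl member lowers the barrier in electronic energy above the reactant at its lowest located minimum at ωB97M-V/def2-TZVP//B3LYP-D3(BJ)/def2-SVP in the gas phase by 2.2 kcal/mol, from 4.8 kcal/mol to 2.6 kcal/mol.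

Let us now look at the two transition states, side by side. Here the charges are IAO charges and the bond orders are of Wiberg's kind, in the IAO basis, at B3LYP-D3(BJ)/def2-SVP. As for position along the path, the transition state is early in both members.

The new bond is the natural place to begin. How far has C8-N2 come in each member, and what charge does N2 carry? The two members are about the same in the share of its change in bond order that C8-N2 has made and the charge on N2, all at the transition state.

We turn next to the atom that carries the varied group. The charge on C8 at the transition state of the 2-chlorophenyl member, 0.13 e, is more positive than that at the transition state of the (methoxycarbonyl)methyl member, 0.07 e.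

Then we follow each path to its end, the closed ring. The reaction energy in electronic energy between the reactant and the product, each at its lowest located minimum at ωB97M-V/def2-TZVP//B3LYP-D3(BJ)/def2-SVP in the gas phase for the 2-chlorophenyl member, -62.9 kcal/mol, is higher than that for the (methoxycarbonyl)methyl member, -67.2 kcal/mol.

A last look at the two barriers, this time from the method behind the geometries: the barrier in electronic energy above the reactant at its lowest located minimum at B3LYP-D3(BJ)/def2-SVP in the gas phase for the (methoxycarbonyl)methyl member, 3.9 kcal/mol, is lower than that for the 2-chlorophenyl member, 5.9 kcal/mol.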